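`Br[C:5]#[N+:8][O-:3].O=C(c1ccco1)[CH:9]=[CH2:7]`

Let us draw the ring in which the bonds change: at the saddle point the reacting atoms O3, N8, C5, C9 and C7 form a ring of five. The three-atom piece comes from `Br[C:5]#[N+:8][O-:3]`, where C5 bears the bromine and O3 bears the formal negative charge. The two-atom piece is the vinyl group of `O=C(c1ccco1)[CH:9]=[CH2:7]`, where C9 is joined to the carbonyl carbon that also holds the furyl ring, and C7 is the free methylene end.

We read the changes off the drawing. C5-C9 forms, and O3-C7 forms. The triple bond C5-N8 drops to a double bond, and C9-C7 drops to a single bond. What we get is `O=C(c1ccco1)[C@H:9]1[C:5](Br)=[N:8][O:3][CH2:7]1`, with the bromine still on C5 and the acyl group on the neighbouring C9. The enone is s-cis at the saddle point.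

Now we need an energy, and with it a convention: energies are given in electronic energy at B3LYP-D3(BJ)/def2-SVP in the gas phase, unless something else is named, and a barrier is counted from the separated molecules. The saddle point and the minima on both sides were optimised at that level; the other levels are single points on those geometries.

So the questions on the board are these. What does each of the other levels do to the barrier of this step? And how high is the barrier at each?

We take the shifts in turn, beginning with the level that has no dispersion term in its name: set against B3LYP-D3(BJ)/def2-SVP, B3LYP/6-31G(d)//B3LYP-D3(BJ)/def2-SVP raises the barrier, counted from the separated molecules, by 5.9 kcal/mol, both in electronic energy in the gas phase. Next we keep that basis set and put the dispersion term back in the name: set against B3LYP-D3(BJ)/def2-SVP, B3LYP-D3(BJ)/6-31G(d)//B3LYP-D3(BJ)/def2-SVP lowers the barrier, counted from the separated molecules, by 2.4 kcal/mol, both in electronic energy in the gas phase.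

Then we write the barriers themselves side by side, and on the geometries optimised at B3LYP-D3(BJ)/def2-SVP, the saddle point's and those of the minima on both sides, the barrier in electronic energy above the separated molecules in the gas phase comes to 3.1 kcal/mol at B3LYP-D3(BJ)/def2-SVP, 9.0 kcal/mol at B3LYP/6-31G(d) and 0.8 kcal/mol at B3LYP-D3(BJ)/6-31G(d).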